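`c1ccc([N+:2](=[CH2:1])[O-:9])cc1.CS[C:4]#[CH:7]>>CS[C:4]1=[CH:7][CH2:1][N:2](c2ccccc2)[O:9]1`

`c1ccc([N+:2](=[CH2:1])[O-:9])cc1.OC[C:4]#[CH:7]>>OC[C:4]1=[CH:7][CH2:1][N:2](c2ccccc2)[O:9]1`

The two reactions shown share their class: either one, taken from left to right as drawn, is a 1,3-dipolar cycloaddition of a nitrone to an alkyne.

One group is swapped between these two drawings, and it sits on C4: a methylthio group in the methylthio member, a hydroxymethyl group in the hydroxymethyl member. On the left-hand side of each reaction stand two molecules: the nitrone, with a phenyl group on N2, a C1-N2 double bond, a positive charge on N2 and a negative charge on O9, and an alkyne with its C7-C4 triple bond. On the right-hand side of each stands one molecule, with a ring of five atoms running O9, N2, C1, C7, C4. The drawn changes are the same for both members. Two bonds form: C1-C7 and O9-C4. C1-N2 drops to a single bond, and C7-C4 is a double bond on the right where it is a triple bond on the left. The formal charges on N2 and O9 are gone. In the methylthio member the sulfur atom is bonded straight to C4 on each side, and its methyl group lies one atom out. In the hydroxymethyl member a methylene carbon is bonded straight to C4 on each side, and the oxygen atom lies one atom out from there.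

Structures are not part of the comparison: reactants and products are those optimised at B3LYP-D3(BJ)/def2-SVP for both levels; two reaction energies within 1.0 kcal/mol of each other are too close to call; otherwise the more negative one is named as the lower; both reaction energies are defined alike: the difference between the separate, relaxed molecules of the two sides, with the left-hand side subtracted; the reaction energies compared are electronic ones, for the gas phase.

The methylthio member's reaction energy at B3LYP-D3(BJ)/def2-SVP amounts to -55.2 kcal/mol, the hydroxymethyl member's to -57.5 kcal/mol; the hydroxymethyl member's reaction energy is the lower of the two, by 2.3 kcal/mol.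

At B3LYP-D3(BJ)/def2-TZVP the methylthio member shows a reaction energy of -47.2 kcal/mol, the hydroxymethyl member one of -48.4 kcal/mol, so that the hydroxymethyl member lies 1.2 kcal/mol lower.

Subtracting the methylthio member's reaction energy from the hydroxymethyl member's gives the energy of a formal exchange: the hydroxymethyl member's reaction forwards, the methylthio member's backwards.

The shifts from B3LYP-D3(BJ)/def2-SVP to B3LYP-D3(BJ)/def2-TZVP are +8.0 kcal/mol (the methylthio member) and +9.1 kcal/mol (the hydroxymethyl member); the difference between the two changes by 1.1 kcal/mol, from -2.3 kcal/mol to -1.2 kcal/mol.

From 461 reactions of this class 482 pairs were formed and counted: by size, reaction energies shift by 7.5 kcal/mol in the median and differences change by 0.6 kcal/mol; eight in ten differences change by no more than 1.1 kcal/mol; ranking is possible at B3LYP-D3(BJ)/def2-SVP for 315 pairs: at B3LYP-D3(BJ)/def2-TZVP the ranking comes out the same in 285, opposite in none, too close to call in 30; this pair was itself counted for the class.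

If a pair is a new one of this class, carry the difference at B3LYP-D3(BJ)/def2-SVP over unchanged; eight times out of ten the difference at B3LYP-D3(BJ)/def2-TZVP lies within 1.1 kcal/mol of that; the ranking is kept in 285 of 315 ranked pairs; for a single reaction energy the median shift is 7.5 kcal/mol: at least twice a difference's 0.6 kcal/mol; the accuracy of either level is not what these counts test.

For this pair the rule is off by 1.1 kcal/mol, a miss within the 1.1 kcal/mol that covers eight pairs in ten; the hydroxymethyl member stays the lower member, at B3LYP-D3(BJ)/def2-SVP and at B3LYP-D3(BJ)/def2-TZVP.

How often such an estimate holds was counted on some computed cases of the class; for further cases it may hold less often.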